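I start with the drawing: `C[CH2:6][C:8][N:5](C)C>>C/[CH:6]=[CH:8]\[N:5](C)C`. C8 carries the dimethylamino group through N5 and has no hydrogen on the left. Next to it stands C6, which holds a methyl group, H6 and a second hydrogen. On the right, the former H6 stands on C8, and C6 and C8 share a double bond. As drawn, from left to right, this step is a 1,2-shift of hydrogen in a singlet carbene.

Now I list the bond changes. H6-C8 forms. H6-C6 breaks. C6-C8 rises to a double bond. N5 stays on C8, and that bond is drawn single on both sides. What happens to it on the way? I leave that open for now.

I take the hydrogen next. Each of its two bonds needs a reference length. The calculation has H6-C6 measuring 1.11 Å at the reactant end of the path and H6-C8 measuring 1.10 Å at the product end of the path. How long are these two bonds at the saddle point? The optimised structure has lengths of 1.31 Å for H6-C8 and 1.35 Å for H6-C6 at the transition state.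

Lengths alone are not enough for me. How far has each bond come? I fix my terms here: the charges are IAO charges and the bond orders are of Wiberg's kind, in the IAO basis, at B3LYP-D3(BJ)/def2-SVP. H6-C8 has made 48% of its change in bond order at the transition state. H6-C6 has made 52% of its change in bond order. On average the two forming and breaking bonds stand at 50% of their change in bond order. I also want one figure for how evenly the two changes run, and the calculation supplies a synchronicity of 0.96 at the transition state. Where does that place the saddle point between the two ends? This is a central transition state.

Back to the heavy atoms. What do C6-C8 and C8-N5 look like at this point? The saddle point has a C6-C8 bond order of 1.43 at the transition state and a C8-N5 bond order of 1.33.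

Does H6 change its charge as it crosses? I compare two points on the path and find H6 with a charge of 0.15 e at the reactant end of the path and H6 with a charge of 0.21 e at the transition state.

Now for the energy. How high is the climb, and where does the step end? Barriers are counted from the reactant at its lowest located minimum; unless something else is named they are given in free energy (harmonic, 1 M), in the gas phase, at ωB97M-V/def2-TZVP//B3LYP-D3(BJ)/def2-SVP. The climb comes out as a barrier of 29.9 kcal/mol in free energy (harmonic, 1 M) above the reactant at its lowest located minimum at ωB97M-V/def2-TZVP//B3LYP-D3(BJ)/def2-SVP in the gas phase. For the end of the step, the calculation gives a reaction energy of -27.3 kcal/mol in free energy (harmonic, 1 M) between the separate, relaxed molecules of the two sides at ωB97M-V/def2-TZVP//B3LYP-D3(BJ)/def2-SVP in the gas phase.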